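`C[C:3](N)=[O:4].[H]/N=[CH:9]/[NH:5]O`

Look at what has to happen here: C3-N5 and O4-C9 are the two new bonds, N5-C9 breaks, and C3-O4 drops to a single bond. Which atoms are these? In `C[C:3](N)=[O:4]`, C3 carries a methyl group, an amino group and the doubly bonded O4. In `[H]/N=[CH:9]/[NH:5]O`, N5 is bonded to C9 and to a hydroxyl group. Where does everything end up? In `[H]/N=[CH:9]/[O:4][C:3](C)(N)[NH:5]O`, C3 bears the methyl group, the amino group, O4 and N5, and O4 links C3 to C9. At the saddle point, the reacting atoms C3, O4, C9 and N5 form a ring of four atoms.

Where was that saddle point found? The saddle point and the minima on both sides were optimised at B3LYP-D3(BJ)/def2-SVP, and every other level you meet today is a single point on those same structures. So how high is the saddle point, and how far does the number differ from one level to the next? Energies are given in electronic energy at B3LYP-D3(BJ)/def2-SVP in the gas phase, unless something else is named, and a barrier is counted from the separated molecules. Your starting figure is a barrier in electronic energy above the separated molecules at B3LYP-D3(BJ)/def2-SVP in the gas phase that comes to 53.8 kcal/mol.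

Now keep the structures and change the level. What does B3LYP/def2-SVP give? That single point delivers a barrier in electronic energy above the separated molecules at B3LYP/def2-SVP//B3LYP-D3(BJ)/def2-SVP in the gas phase that comes to 59.6 kcal/mol. How far is that from your starting figure? In electronic energy in the gas phase, the change from B3LYP-D3(BJ)/def2-SVP to B3LYP/def2-SVP//B3LYP-D3(BJ)/def2-SVP raises the barrier, counted from the separated molecules, by 5.8 kcal/mol.

Next, a different functional and a different basis set: what about ωB97M-V/def2-TZVP? Here the single point delivers a barrier in electronic energy above the separated molecules at ωB97M-V/def2-TZVP//B3LYP-D3(BJ)/def2-SVP in the gas phase that comes to 52.9 kcal/mol. And the shift this time? In electronic energy in the gas phase, the change from B3LYP-D3(BJ)/def2-SVP to ωB97M-V/def2-TZVP//B3LYP-D3(BJ)/def2-SVP moves the barrier, counted from the separated molecules, by 0.9 kcal/mol, which counts as about the same.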